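The bonds to settle in `CC(=O)[C@@]1(C)C[C@H:8]2[N:2]=[N:4][C@@H:9]1[CH:6]=[N:7]2>>CC(=O)[C@@]1(C)C[CH:8]=[N:7][CH:6]=[CH:9]1.[N:4]#[N:2]` are these: C9-N4 and N2-C8 break, and no link appears between atoms that were apart. The making happens along links that already stand: N4-N2 rises to a triple bond, C9-C6 rises to a double bond and C8-N7 rises to a double bond, while N7-C6 drops to a single bond.

Read the starting material as two bridgehead carbons, C8 and C9, each bearing one hydrogen and joined by three bridges of two atoms each. One bridge is the nitrogen pair N2 and N4, double-bonded to each other, with N2 on C8 and N4 on C9. The second is C6 and N7, also double-bonded, with C6 on C9 and N7 on C8. The third is the quaternary carbon carrying the acetyl and methyl groups, attached to C9, and a methylene, attached to C8.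

Take the nitrogen bridge away and C8 and C9 each stand one bond short. The double bond between C6 and N7 makes up for both, so the double bonding in that bridge shifts out to either side of it. What remains is a six-membered ring of the quaternary carbon, the methylene, C8, N7, C6 and C9. The acetyl and methyl groups stay on the quaternary carbon, which carries none of the changing bonds. The ring comes away as `CC(=O)[C@]1(C)C=CN=CC1`, and the nitrogen pair leaves as dinitrogen, `N#N`.

No structure was relaxed in a solvent: each number there rests on single points at the gas-phase geometries and is set against the gas phase; energies are electronic, at B3LYP-D3(BJ)/def2-SVP, the barrier counted from the minimum at the reactant end of the path; 0.5 kcal/mol or less counts as about the same. The computed step has a barrier of 7.7 kcal/mol in the gas phase. In the conductor-like model acetonitrile raises the barrier by 1.8 kcal/mol and toluene raises it by 1.0 kcal/mol. In SMD acetonitrile raises the barrier by 2.3 kcal/mol and toluene raises it by 1.1 kcal/mol. The conductor-like model and SMD lie within 0.5 kcal/mol of each other in the barrier, for each solvent. Charges are IAO charges. The labelled atoms are the carbons C6, C8 and C9 and the nitrogens N2, N4 and N7 of the two bridges as drawn, and at them C9-N4 and N2-C8 break, N4-N2 rises to a triple bond, C9-C6 and C8-N7 each rise to a double bond, and N7-C6 drops to a single bond. Signs aside, the labelled atoms bear about as much charge at the transition state as at the reactant end of the path. Take 100 steps computed alike whose labelled atoms bear about as much charge, signs aside, at the transition state: acetonitrile in the conductor-like model lowers the barrier in 55 of them, leaves it about the same in 33 and raises it in 12; this step is among the 12 with the higher barrier; in SMD acetonitrile raises this step's barrier.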